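The bonds at stake in `CCC(=O)[C:8](=[CH2:6])[CH2:4][O:2][C:9]#[N:5]>>CCC(=O)[C:8]([CH2:6][N:5]=[C:9]=[O:2])=[CH2:4]` are N5-C6, which forms, and O2-C4, which breaks. The reactant is an open-chain ketone: an ethyl group stands on one side of the carbonyl carbon and C8 on the other. C8 is the middle carbon of an allyl unit, with a double bond to the methylene carbon C6 and a single bond to the methylene carbon C4. C4 carries O2, and O2 carries a cyano group, in which C9 is triply bonded to N5. C4 and C6 each bear two hydrogens and no other group. At the transition state the reacting atoms O2, C4, C8, C6, N5 and C9 form a ring of six atoms. In the allyl unit, C8-C6 drops to a single bond and C4-C8 rises to a double bond. In the cyano group, N5-C9 drops to a double bond and C9-O2 rises to a double bond. The product has a new isocyanate group, attached to C6 through N5, and C4 is now the methylene end of the alkene on C8.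

This reaction's class has a card (the numbers of one class's reactions, counted together), which rests on 34 reactions of our own computing; each is, as drawn, a [3,3]-sigmatropic rearrangement of an allylic cyanate or thiocyanate to an isocyanate or isothiocyanate; all of them start from an allyl cyanate. The card's reactions differ from one another in the group on the middle allyl carbon of the cyanate; in all else that is drawn they are alike. The setting: electronic energy, ωB97M-V/def2-TZVP//B3LYP-D3(BJ)/def2-SVP, the gas phase; a barrier is measured from the minimum at the reactant end of the path. From 18.8 kcal/mol to 23.4 kcal/mol run the middle eight tenths of the card's barriers; the median of all is 20.0 kcal/mol. Estimating each member by the median of all the others gives a mean absolute error of 1.3 kcal/mol, and 79% of the members come out within two kcal/mol. The estimate for this reaction is 20.1 kcal/mol: the median of the members beside it. This reaction's own calculation finds a barrier of 18.7 kcal/mol. This reaction's barrier falls at the lower edge of the span of eight of ten of the card's barriers, within 0.1 kcal/mol of that end. The estimate stands 1.4 kcal/mol too high, which is about as large as the 1.3 kcal/mol that the card errs by on the mean. At the saddle point, N5-C6: between 2.33 Å and 2.44 Å in eight of ten of the card's reactions, 2.41 Å by the card's estimate, 2.33 Å in the calculation; O2-C4: between 1.97 Å and 2.07 Å in eight of ten of the card's reactions, 2.02 Å by the card's estimate, 1.98 Å in the calculation.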